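I start with what is drawn. The first partner is `C[C:4](=[C:2]=[O:5])[C-:6]=[NH2+]`. C4 carries a methyl group. C4 is joined by a double bond to C2, and C2 is joined by a double bond to O5. On its other side C4 is bonded to C6. C6 bears a formal negative charge and is doubly bonded to a nitrogen with two hydrogens and a formal positive charge. The second partner is `[CH:7]#[CH:1]`, two carbons, C7 and C1, each with one hydrogen, held by a triple bond.

Now the product, `C[C:4]1=[C:6](N)[CH:7]=[CH:1][C:2]1=[O:5]`. I compare atom by atom. C6-C7 forms. C2-C1 forms. These are the two new bonds, one at each end of the three-carbon chain C6, C4, C2. C1-C7 drops to a double bond. C2-C4 drops to a single bond. C6-C4 rises to a double bond. O5 stays on C2 as a carbonyl oxygen, and the nitrogen ends as an amino group on C6.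

I count the reacting atoms at the saddle point: C6, C4, C2, C1, C7. They form a ring of five atoms there.

How high is the barrier? And how does that number move when the level changes while the geometries stay the same? I fix the convention before any energy: the level is B3LYP-D3(BJ)/def2-SVP in the gas phase and the energies are given in electronic energy, unless something else is named; a barrier is counted from the separated molecules.

At the geometry's own level the calculation gives a 6.3 kcal/mol barrier in electronic energy above the separated molecules at B3LYP-D3(BJ)/def2-SVP in the gas phase.

What does the dispersion term do to it? The calculation gives a 10.6 kcal/mol barrier in electronic energy above the separated molecules at B3LYP/def2-SVP//B3LYP-D3(BJ)/def2-SVP in the gas phase. I note that at B3LYP-D3(BJ)/def2-SVP, in electronic energy, the D3(BJ) dispersion term lowers the barrier, counted from the separated molecules, by 4.3 kcal/mol.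

Next level by name. The calculation gives a 10.9 kcal/mol barrier in electronic energy above the separated molecules at M06-2X/def2-TZVP//B3LYP-D3(BJ)/def2-SVP in the gas phase. For the shift, set against B3LYP-D3(BJ)/def2-SVP, M06-2X/def2-TZVP//B3LYP-D3(BJ)/def2-SVP raises the barrier, counted from the separated molecules, by 4.7 kcal/mol, both in electronic energy in the gas phase.

One level remains. The calculation gives an 11.6 kcal/mol barrier in electronic energy above the separated molecules at ωB97M-V/def2-TZVP//B3LYP-D3(BJ)/def2-SVP in the gas phase. For this shift, set against B3LYP-D3(BJ)/def2-SVP, ωB97M-V/def2-TZVP//B3LYP-D3(BJ)/def2-SVP raises the barrier, counted from the separated molecules, by 5.3 kcal/mol, both in electronic energy in the gas phase.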